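On seeing `C/C(Cl)=[C:6](/[NH3+:9])[O-:5].[OH2:3]>>C/C(Cl)=[C:6](/[NH2:9])[OH:5].[OH2:3]`, the forecaster thought that the positive nitrogen N9 and the negative oxygen O5 stood close together on one carbon, C6. As drawn, from left to right, this step is a proton transfer step of an addition of a nitrogen nucleophile to a heterocumulene (the proton moves in the zwitterion over one relay molecule). Partner A is `C/C(Cl)=[C:6](/[NH3+:9])[O-:5]`, which bears O5, C6, H9 and N9, and partner B is `[OH2:3]`, which bears H3 and O3. The drawing itself is plain to read. C6 is double-bonded to a carbon that bears chlorine and a methyl group, and both sides of the reaction show that double bond. H9 goes from N9 to O3, and H3 goes from O3 to O5. H9-O3 and O5-H3 are therefore the new bonds, while H9-N9 and O3-H3 are lost. The right side has an uncharged nitrogen and a hydroxyl group on C6, and its water holds H9 where the water on the left held H3.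

The forecaster reasoned that a direct jump of H9 from N9 to O5 would be awkward, and that partner B would bridge the two sites. It thought that the chlorine would pull electron density from O5, and that O5 would be a moderated base. It judged N9 to be a modest acid. It expected the uncharged product side to lie below the charged starting side in electronic energy. It concluded that a transfer releasing energy should reach its transition state early. The forecaster pictured partner B binding to both charged ends before any proton moved. It argued that this binding would release as much energy as the transfer itself would cost, or more. It expected this binding to offset the climb when the barrier was counted from the separated molecules. At an early transition state, H9 should still sit close to N9, and H9-O3 should remain long.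

With the structures read and the forecast laid out, three questions remain: how high is the climb, where do the two protons stand at the saddle point, and how far has each bond come there?

Turning to the energies, barriers are counted from the separated molecules; unless something else is named they are given in electronic energy, in a conductor-like polarizable continuum model of water, at M06-2X/def2-TZVP//B3LYP-D3(BJ)/ma-def2-SVP (with p functions on hydrogen); the geometries were optimised in that medium too. For the step as a whole, the calculation finds a reaction energy of -9.3 kcal/mol in electronic energy between the separate, relaxed molecules of the two sides at M06-2X/def2-TZVP//B3LYP-D3(BJ)/ma-def2-SVP (with p functions on hydrogen) in a conductor-like polarizable continuum model of water. The climb to the saddle point comes out as a barrier in electronic energy above the complex of the two partners at M06-2X/def2-TZVP//B3LYP-D3(BJ)/ma-def2-SVP (with p functions on hydrogen) in a conductor-like polarizable continuum model of water that comes to 8.4 kcal/mol. The next question is how the height divides between the cost of bending the two partners and the attraction between them. The 13.1 kcal/mol of electronic energy to distort partner A, the 36.0 kcal/mol of electronic energy to distort partner B and the electronic interaction energy of -47.0 kcal/mol between them add up to the barrier of 2.1 kcal/mol in electronic energy above the separated molecules at B3LYP-D3(BJ)/ma-def2-SVP (with p functions on hydrogen) in a conductor-like polarizable continuum model of water. Last comes a barrier in electronic energy above the separated molecules at M06-2X/def2-TZVP//B3LYP-D3(BJ)/ma-def2-SVP (with p functions on hydrogen) in a conductor-like polarizable continuum model of water that comes to 1.5 kcal/mol. Since that barrier is positive, the guess that binding would release at least as much energy as the transfer costs does not hold at this level. The blind forecast of 3.0 kcal/mol for the barrier in electronic energy above the separated molecules at M06-2X/def2-TZVP//B3LYP-D3(BJ)/ma-def2-SVP (with p functions on hydrogen) in a conductor-like polarizable continuum model of water lies 1.5 kcal/mol over the calculated value and counts as a hit.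

Charge and bonds come next, and by bond order is meant the Wiberg bond order in the IAO basis, by charge the IAO charge, at B3LYP-D3(BJ)/ma-def2-SVP (with p functions on hydrogen). Looking at the orbitals of the two partners, the gap from the HOMO of partner A to the LUMO of partner B at B3LYP-D3(BJ)/ma-def2-SVP (with p functions on hydrogen), 6.5 eV, is smaller than the gap from the HOMO of partner B to the LUMO of partner A at B3LYP-D3(BJ)/ma-def2-SVP (with p functions on hydrogen), 8.8 eV. Partner A has given up 0.13 e of charge at the transition state, and partner B has taken up 0.13 e of charge at the transition state.

The saddle point itself has a single imaginary frequency of 1042i cm-1. Two protons move in this step, so the geometry splits into two sets to look at: H9 between N9 and O3, and H3 between O3 and O5. At the nitrogen, the path opens with H9-N9 measuring 1.04 Å at the reactant end of the path, and the saddle structure has H9-N9 measuring 1.18 Å at the transition state. The forecast of 1.12 Å for H9-N9 is 0.06 Å shorter than the calculated value and counts as a hit. On the far side of H9, the path closes with H9-O3 measuring 0.97 Å at the product end of the path, and the optimised saddle structure has H9-O3 measuring 1.36 Å at the transition state. The forecast of 1.45 Å for H9-O3 is 0.09 Å longer than the calculated value and counts as a hit.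

Now the other proton. On the oxygen side, the path opens with O3-H3 measuring 0.99 Å at the reactant end of the path and closes with O5-H3 measuring 0.99 Å at the product end of the path. The saddle structure carries O3-H3 measuring 1.31 Å at the transition state and O5-H3 measuring 1.13 Å.

The same four bonds can also be read by bond order. The bond order of O5-H3 at the transition state, 0.51, is larger than that of H9-O3, 0.33, and the bond order of O3-H3 at the transition state, 0.37, is smaller than that of H9-N9, 0.57. How far has each come from where it began? Around H9, H9-N9 has made 30% of its change in bond order at the transition state, and H9-O3 has made 33% of its change in bond order. Around H3, O5-H3 has made 64% of its change in bond order, and O3-H3 has made 61% of its change in bond order. Along the path the bonds change in one stage, with a synchronicity of 0.78 at the transition state. The four forming and breaking bonds have made 47% of their change in bond order on average at the transition state. The blind forecast that the transition state would be early does not hold: the saddle point is central.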